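`C/[N:1]=[C:5](\C)[O:4][c:8]1ccccc1>>C[N:1]([C:5](C)=[O:4])[c:8]1ccccc1`

`COC(=O)c1cc[c:8]([O:4]/[C:5](C)=[N:1]/C)cc1>>COC(=O)c1cc[c:8]([N:1](C)[C:5](C)=[O:4])cc1`

One class holds both reactions shown: taken from left to right as drawn, either one is a Chapman rearrangement.

Both members have one skeleton on the left-hand side: a benzene ring bonded through C8 to O4, O4 bonded to C5, and C5 joined by a double bond to N1. C5 carries a methyl group, and N1 carries a second methyl group. The right-hand side of each reaction is a single molecule, an isomer of the one on the left. In it, N1 is bonded to the ring carbon C8, to C5 and to its methyl group, and C5 carries O4 as a carbonyl oxygen. In both members, C8-N1 forms, a bond that the left-hand side lacks, and C8-O4 breaks. O4-C5 rises to a double bond, and C5-N1 drops to a single bond. The hydrogen member has an unsubstituted benzene ring: the ring carbon para to C8 bears a hydrogen atom. The methoxycarbonyl member differs at that one position, where the ring carbon bears a methoxycarbonyl group, attached through the carbonyl carbon of that group. This group occupies the same ring position on the left-hand and right-hand sides. It stands further off from the atoms whose bonds change: two ring carbons lie between its point of attachment and C8, on each side of the reaction.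

The four numbers rest on the structures optimised at B3LYP-D3(BJ)/def2-SVP, on which the harmonic frequencies are computed at the same level; lower means more negative or less positive, and a lower member is named only where the two differ by more than 1.0 kcal/mol; for both members the reaction energy is taken between the reactant and the product, each at its lowest located minimum, right-hand side less left-hand side; the reaction energies compared come from the single level B3LYP-D3(BJ)/def2-SVP, for the gas phase; free energy is meant at 298.15 K, with each molecule as an ideal gas at 1 atm. The hydrogen member's reaction energy in electronic energy amounts to -21.3 kcal/mol, the methoxycarbonyl member's to -20.4 kcal/mol: a difference of 0.9 kcal/mol, too close to call. In free energy the hydrogen member shows a reaction energy of -20.6 kcal/mol, the methoxycarbonyl member one of -18.7 kcal/mol: a difference of 1.9 kcal/mol, and the hydrogen member lies lower. Run the methoxycarbonyl member's reaction forwards and the hydrogen member's backwards, on paper: the energy of that exchange is the methoxycarbonyl member's reaction energy less the hydrogen member's. The step from electronic energy to free energy changes the reaction energy of the hydrogen member by +0.7 kcal/mol and that of the methoxycarbonyl member by +1.7 kcal/mol; the difference was +0.9 kcal/mol and becomes +1.9 kcal/mol: a change of 1.0 kcal/mol. Within the class (178 counted pairs from 132 reactions), by size, reaction energies shift by 1.0 kcal/mol in the median and differences change by 0.5 kcal/mol; eight in ten differences change by no more than 0.9 kcal/mol; ranking is possible in electronic energy for 67 pairs: in free energy the ranking comes out the same in 55, opposite in none, too close to call in 12; the pairs counted for the class include this pair. If a pair is a new one of this class, carry the difference in electronic energy over unchanged; eight times out of ten the difference in free energy lies within 0.9 kcal/mol of that; the ranking is kept in 55 of 67 ranked pairs; single reaction energies are shifted at least twice as much, 1.0 kcal/mol against 0.5 kcal/mol in the median; what is measured is the change of the kind of energy, not the error of the harmonic treatment. Carried over unchanged, this pair's difference would be off by 1.0 kcal/mol, outside the 0.9 kcal/mol allowed; in electronic energy no lower member can be named, while in free energy the hydrogen member lies lower.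

How often such an estimate holds was counted on some computed cases of the class; for further cases it may hold less often.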